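Student: What happens to this ring closure when the fluoro group on the aldehyde is swapped for an isopropoxy group?

Tutor: One group changes and nothing else. The aldehyde is `O=CCF` in the fluoro member and `CC(C)OCC=O` in the isopropoxy member, and the diene `C/C=C/C=C/Cl` is common to both. With labels on the reacting atoms, the isopropoxy reaction is `C/[CH:2]=[CH:3]/[CH:4]=[CH:1]/Cl.CC(C)OC[CH:7]=[O:8]>>CC(C)OC[C@H:7]1[C@H:2](C)[CH:3]=[CH:4][C@H:1](Cl)[O:8]1`.

Let us read that drawing slowly. The diene runs from C2, which carries the methyl group, through C3 and C4 to C1, which carries the chlorine. The aldehyde brings C7 and O8. Two bonds form, C2-C7 and C1-O8, and a ring of six atoms closes in the product. Inside the diene, C3-C4 rises to a double bond, while C2-C3 and C4-C1 each drop to a single bond. C7-O8 drops to a single bond as well.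

Now place the change on that map. The varied group stands on the methylene carbon attached to C7. That methylene carbon keeps all its bonds, and C7 beside it is one end of the new bond C2-C7. Three questions are open. How high is the barrier in each member? What does C2-C7, the bond beside the varied group, look like at the transition state? And what of C1-O8, formed by the oxygen of the same carbonyl?

For the energies, what follows is electronic energy at ωB97M-V/def2-TZVP on geometries from B3LYP-D3(BJ)/def2-SVP in the gas phase, with each barrier counted from the separated molecules, wherever nothing else is named. The members are compared by their exo transition states, and the endo ones are left out. Taking the barrier, from the fluoro member to the isopropoxy member the barrier in electronic energy above the separated molecules at ωB97M-V/def2-TZVP//B3LYP-D3(BJ)/def2-SVP in the gas phase goes up by 1.2 kcal/mol, from 25.7 kcal/mol to 26.9 kcal/mol.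

Next, the transition state of each member, where bond orders are Wiberg bond orders in the IAO basis, at B3LYP-D3(BJ)/def2-SVP. Taking C2-C7, then C1-O8, and then the way the two bonds share their progress, the two members are about the same in the C2-C7 distance, the C1-O8 distance, the mean share of their change in bond order that the two forming bonds have made and the synchronicity, all at the transition state. As for the place on the path, the transition state is central in both members.

Now look at where the step ends, at the two chlorinated rings. Here the reaction energy in electronic energy between the separate, relaxed molecules of the two sides at ωB97M-V/def2-TZVP//B3LYP-D3(BJ)/def2-SVP in the gas phase for the fluoro member, -33.3 kcal/mol, and that for the isopropoxy member, -32.8 kcal/mol, are about the same.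

One more pair of barriers can stand beside the first, from the method that supplied the geometries: the barrier in electronic energy above the separated molecules at B3LYP-D3(BJ)/def2-SVP in the gas phase for the fluoro member, 19.3 kcal/mol, is lower than that for the isopropoxy member, 20.9 kcal/mol.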